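`Clc1cccc([C:2]#[N+:7][O-:6])c1.COC[C:1]#[CH:5]`

Let us keep our eyes on one position of this reaction: the group on C1, the substituted carbon of a terminal alkyne. Five groups go there, and we write them on the board in this order: methoxymethyl, ethoxy, methyl, cyclopropyl, methoxy. Everything else stays the same, including the partner, which carries a chlorine in the meta position of its aryl ring.

Here is the reaction for the methoxymethyl member, with its reacting atoms labelled: `Clc1cccc([C:2]#[N+:7][O-:6])c1.COC[C:1]#[CH:5]>>COC[c:1]1[c:2](-c2cccc(Cl)c2)[n:7][o:6][cH:5]1`. The other four alkynes are `C#COCC`, `C#CC`, `C#CC1CC1` and `C#COC`, and each of them meets the same partner, `[O-][N+]#Cc1cccc(Cl)c1`.

What do all five share? Two bonds form: C2-C1 and O6-C5. C2 is the carbon of the partner that bears the aryl ring, O6 is its formally negative oxygen, and C5 is the alkyne carbon that carries hydrogen. In every member the reacting atoms form a ring of five atoms at the transition state. The C1-C5 triple bond and the C2-N7 triple bond of the two reactants both end up inside the ring of the product.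

Now, where does the variation sit? Directly on a reacting atom: the group is attached to C1, and C1 is the atom that joins C2. In each product the group stands on the ring carbon next to the one bearing the aryl ring, and C5 keeps its hydrogen.

As drawn, the members fall into two groups. In the ethoxy and methoxy members an oxygen is bonded straight to C1. In the methyl, cyclopropyl and methoxymethyl members a carbon is bonded to C1. The methoxymethyl group does carry an oxygen, with one methylene between that oxygen and C1, and the cyclopropyl group brings a three-membered ring to the same position. Let us keep these two groups in view as the numbers come.

That gives us our questions. How high is the barrier for each group? Which other quantity changes from member to member along with it: the reaction energy, the lengths of the new bonds, the charges on the alkyne carbons?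

One convention for the board: unless something else is named, barriers are counted from the separated molecules and given in electronic energy, in the gas phase, at ωB97M-V/def2-TZVP//B3LYP-D3(BJ)/def2-SVP. Put the ethoxy member beside the methoxymethyl member, two groups built from one oxygen and two carbons each, in a different sequence. The barrier in electronic energy above the separated molecules at ωB97M-V/def2-TZVP//B3LYP-D3(BJ)/def2-SVP in the gas phase for the ethoxy member, 15.8 kcal/mol, is higher than that for the methoxymethyl member, 14.0 kcal/mol. Next, the two hydrocarbon groups. The barrier in electronic energy above the separated molecules at ωB97M-V/def2-TZVP//B3LYP-D3(BJ)/def2-SVP in the gas phase for the cyclopropyl member, 15.4 kcal/mol, is lower than that for the methyl member, 16.8 kcal/mol. For the remaining alkyne, the calculation arrives at a barrier of 15.7 kcal/mol in electronic energy above the separated molecules at ωB97M-V/def2-TZVP//B3LYP-D3(BJ)/def2-SVP in the gas phase for the methoxy member. Those five values span a range of 2.8 kcal/mol between the lowest and the highest value of the barrier in electronic energy above the separated molecules at ωB97M-V/def2-TZVP//B3LYP-D3(BJ)/def2-SVP in the gas phase in the series.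

Which quantity do we hold against these barriers? We take them one at a time. Now the reaction energies. In rising order of the reaction energy in electronic energy between the separate, relaxed molecules of the two sides at ωB97M-V/def2-TZVP//B3LYP-D3(BJ)/def2-SVP in the gas phase: the ethoxy member, -88.0 kcal/mol, and the methoxy member, -88.0 kcal/mol, about the same; the methoxymethyl member, -85.8 kcal/mol; the cyclopropyl member, -83.3 kcal/mol; the methyl member, -81.9 kcal/mol. Does the reaction energy go along with the barrier here?

Among the five members, in four of the six pairs that differ in both, the lower barrier in electronic energy above the separated molecules at ωB97M-V/def2-TZVP//B3LYP-D3(BJ)/def2-SVP in the gas phase goes with the lower reaction energy between the separate, relaxed molecules of the two sides, in the other two with the higher: the two do not go one way together.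

We turn to the saddle point itself. Bond orders are Wiberg bond orders in the IAO basis and charges are IAO charges, at B3LYP-D3(BJ)/def2-SVP. Where on the path do the five stand? The transition state is early in all five members. How long are the two contacts in each member? We start with O6-C5, the contact between the oxygen and the hydrogen-bearing alkyne carbon. In rising order of the length of O6-C5 at the transition state: the methoxymethyl member, 2.25 Å, and the cyclopropyl member, 2.26 Å, and the methyl member, 2.26 Å, about the same; the ethoxy member, 2.32 Å, and the methoxy member, 2.33 Å, about the same. In the two members with oxygen on C1, we have C2-C1 measuring 2.23 Å at the transition state of the ethoxy member and C2-C1 measuring 2.24 Å at the transition state of the methoxy member.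

What about the three members joined through carbon? At the transition state of the methyl member, C2-C1 and O6-C5 are about equally far along, and at the transition state of the cyclopropyl member, C2-C1 and O6-C5 are about equally far along. C2-C1 and O6-C5 are about equally far along at the transition state of the methoxymethyl member.

We write the charges of the two alkyne carbons on the board: C1, bearing the group, and then C5, bearing hydrogen. In rising order of the charge on C1 at the transition state: the methoxymethyl member, -0.10 e; the cyclopropyl member, -0.06 e, and the methyl member, -0.06 e, about the same; the ethoxy member, 0.11 e, and the methoxy member, 0.11 e, about the same. In rising order of the charge on C5 at the transition state: the ethoxy member, -0.28 e, and the methoxy member, -0.28 e, about the same; the cyclopropyl member, -0.19 e, and the methyl member, -0.18 e, and the methoxymethyl member, -0.17 e, about the same.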